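In `CC(C)(Br)[C:5]#[CH:1].C[BH:4]C>>CC(C)(Br)[C:5](=[CH2:1])[B:4](C)C`, the alkyne ends in C1, a terminal carbon bearing one hydrogen, and in C5, which is joined to a carbon bearing a bromine atom and two methyl groups. The borane has B4 bearing two methyl groups and the hydrogen H4. The step drawn here, read from left to right, is a hydroboration of an alkyne by a free monomeric borane, boron and hydrogen adding to one side over four centres. Between these atoms, the C5-B4 bond forms at the alkyne carbon next to the bromine-bearing carbon, the C1-H4 bond forms at the terminal carbon, and the B4-H4 bond breaks. C5-C1 is triple in the alkyne and double in the product. New in the product are a methylene end at C1, which now bears two hydrogens, and a boron-carbon bond through which C5 now bears boron and B4 bears three carbons. Gas phase, electronic energies, barriers from the separated molecules; the geometries come from B3LYP-D3(BJ)/def2-SVP. This step's barrier reads 2.2 kcal/mol at B3LYP-D3(BJ)/def2-SVP and 3.2 kcal/mol at ωB97M-V/def2-TZVP, a move by +1.0 kcal/mol. The 67 steps of its class computed alike show +1.5 kcal/mol in the median for that change, eight of ten between +1.0 kcal/mol and +2.9 kcal/mol: this step lies at the lower edge of that span. Add the class's median to a barrier at B3LYP-D3(BJ)/def2-SVP: in eight of ten or more of these steps the sum lay within 1.4 kcal/mol of the barrier at ωB97M-V/def2-TZVP; on a next step of the class allow for as much. Left as it stands, this step's 2.2 kcal/mol at B3LYP-D3(BJ)/def2-SVP lies 1.0 kcal/mol from its barrier at ωB97M-V/def2-TZVP; once the median is added the distance is 0.5 kcal/mol (the sum: 3.7 kcal/mol): within the allowance. The 67 steps counted include this step.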